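In this case the reacting atoms are two silicon centres, and the reaction as drawn is `CO[Si:7]C.C[SiH:8](C)C1CC1>>CO[Si@@H:7](C)[Si:8](C)(C)C1CC1`. Si7 has two bonds as drawn, one to a methoxy group and one to a methyl group, and it carries no hydrogen. Si8 has four bonds, to two methyl groups, a cyclopropyl group and H8. Partner A is `CO[Si:7]C`, which bears Si7, and partner B is `C[SiH:8](C)C1CC1`, which bears H8 and Si8. As drawn, from left to right, this step is an insertion of a silylene into the Si-H bond of a hydrosilane.

Reading the two sides against each other, two bonds form, Si7-Si8 and Si7-H8, and one breaks, Si8-H8. In the product Si7 holds four groups: the methoxy group, the methyl group, Si8 and the former H8. The cyclopropyl group and both methyl groups stay on Si8. Three questions are open from the drawing alone. Where does H8 stand between the two silicon atoms at the saddle point? Which partner gives electrons? What does it cost to bend each partner into shape?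

The optimised saddle point has lengths of 2.46 Å for Si7-Si8 and 1.71 Å for Si7-H8 and 1.70 Å for Si8-H8 at the transition state. For comparison, the ends of the path have Si8-H8 at 1.51 Å at the reactant end of the path, Si7-Si8 at 2.36 Å at the product end of the path and Si7-H8 at 1.50 Å. The charges are IAO charges and the bond orders are of Wiberg's kind, in the IAO basis, at B3LYP-D3(BJ)/def2-SVP. How far has each bond come? The same structure carries an Si7-Si8 bond order of 0.57 at the transition state, an Si7-H8 bond order of 0.52 and an Si8-H8 bond order of 0.39. On average the three forming and breaking bonds stand at 55% of their change in bond order, and the saddle point is central. The path has a single stage.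

Energies are the next concern. What follows is electronic energy at M06-2X/def2-TZVP on geometries from B3LYP-D3(BJ)/def2-SVP in the gas phase, with each barrier counted from the complex of the two partners, wherever nothing else is named. On the matter of electron flow, the frontier orbitals of the separated partners offer a first measure: the gap from the HOMO of partner A to the LUMO of partner B at B3LYP-D3(BJ)/def2-SVP, 7.4 eV, is larger than the gap from the HOMO of partner B to the LUMO of partner A at B3LYP-D3(BJ)/def2-SVP, 6.0 eV. In the calculation, partner B has given up 0.09 e of charge at the transition state, and partner A has taken up 0.09 e of charge at the transition state.

The cost of reaching this geometry is divided between the partners, and here the electronic distortion energy of partner B at B3LYP-D3(BJ)/def2-SVP in the gas phase, 22.3 kcal/mol, is larger than that of partner A, 2.3 kcal/mol. Opposite this cost stands an electronic interaction energy of -18.9 kcal/mol between the two distorted partners at the transition state at B3LYP-D3(BJ)/def2-SVP in the gas phase.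

How high is the climb, then? The computed answer is a 10.6 kcal/mol barrier above the complex of the two partners, in electronic energy at M06-2X/def2-TZVP//B3LYP-D3(BJ)/def2-SVP in the gas phase. Where does the step end? The calculation closes it with a reaction energy that comes to -34.1 kcal/mol between the minima at the two ends of the path, in electronic energy at M06-2X/def2-TZVP//B3LYP-D3(BJ)/def2-SVP in the gas phase.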